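`COC[C:7]1=[CH:3][CH:1]=[CH:8][C@@:5]1(C)[C:2](=O)OC>>COC[C:7]1=[C:5](C)[C@H:8]([C:2](=O)OC)[CH:1]=[CH:3]1`

`CO[C:2](=O)[C@@:5]1(C)[CH:8]=[CH:1][CH:3]=[C:7]1OC(C)C>>CO[C:2](=O)[C@@H:8]1[C:5](C)=[C:7](OC(C)C)[CH:3]=[CH:1]1`

As drawn, from left to right, either reaction is a [1,5]-sigmatropic shift of an acyl group around a cyclopentadiene ring.

The methoxymethyl member and the isopropoxy member share the same reacting core. Each reactant is built on a ring of five carbon atoms with two double bonds and one quaternary carbon. That quaternary carbon is C5, which bears a methyl group and a methyl ester group, joined through the carbonyl carbon C2; its ring neighbours are C7 and C8. C1, C3 and C8 each carry one hydrogen. In both reactions C2-C8 forms and C2-C5 breaks in the same step, so the ester group passes from C5 to the neighbouring C8. Around the ring, C3-C7 and C8-C1 drop to single bonds, while C5-C7 and C1-C3 rise to double bonds. The one group that changes sits on C7: a methoxymethyl group, attached through its methylene carbon, in the methoxymethyl member, and an isopropoxy group, attached through oxygen, in the isopropoxy member. C7 stands next to C5, the atom that gives up the ester group, and C7 itself neither forms nor breaks a bond to another group. In each product C8 carries its hydrogen and the ester group, C5 carries the methyl group, and the varied group remains on C7.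

No lower barrier is named where the two lie within 1.0 kcal/mol; a barrier means, for both members, the height above the reactant at its lowest located minimum; the energies at both levels rest on the geometries optimised at B3LYP-D3(BJ)/def2-SVP; all barriers here are electronic energies in the gas phase.

At B3LYP/def2-SVP the barrier is 27.9 kcal/mol for the methoxymethyl member and 29.0 kcal/mol for the isopropoxy member, a gap of 1.1 kcal/mol with the methoxymethyl member as the lower.

For the methoxymethyl member the barrier at B3LYP-D3(BJ)/def2-SVP is 30.1 kcal/mol, for the isopropoxy member it is 29.6 kcal/mol: the two lie 0.5 kcal/mol apart, too close to call.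

Going from B3LYP/def2-SVP to B3LYP-D3(BJ)/def2-SVP, the barrier of the methoxymethyl member moves by +2.2 kcal/mol, that of the isopropoxy member by +0.6 kcal/mol; the gap between the two, counted as the isopropoxy member's barrier less the methoxymethyl member's, changes from +1.1 kcal/mol to -0.5 kcal/mol, by 1.6 kcal/mol.

For the 155 pairs counted in this class, which 129 reactions make up, 0.6 kcal/mol is the median size of a barrier's move and 0.3 kcal/mol that of a gap's; eight of ten gaps move by 0.6 kcal/mol or less; of the 65 pairs whose gap is called at B3LYP/def2-SVP, the order at B3LYP-D3(BJ)/def2-SVP is the same in 56, the reverse in none and too close to call in 9; this pair is one of those counted.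

When a further pair of the class is taken up, the gap at B3LYP-D3(BJ)/def2-SVP is estimated as the gap at B3LYP/def2-SVP, plus or minus 0.6 kcal/mol in eight cases of ten; against a gap's 0.3 kcal/mol, a barrier's own median move is 0.6 kcal/mol: twice as much or more; how true either level is lies outside these numbers.

This pair's own move of the gap, 1.6 kcal/mol, lies beyond the 0.6 kcal/mol that covers eight cases of ten; the order of the two is called at B3LYP/def2-SVP and too close to call at B3LYP-D3(BJ)/def2-SVP.

How often such an estimate holds was counted on some computed cases of the class; for further cases it may hold less often.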